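`C[O:1][C@@H:2](C)[C:8]#[CH:9]`

O1-C9 has to be made and O1-C2 has to be broken in `C[O:1][C@@H:2](C)[C:8]#[CH:9]>>C[O:1][CH:9]=[C:8]=[CH:2]C`. A class here gathers steps in which the same bonds change; in this step a carbon-oxygen bond forms, a carbon-oxygen bond breaks, a carbon-carbon single bond becomes a double bond and a carbon-carbon triple bond becomes a double bond; its fellow members are steps that start from one molecule, from two public data sets, recomputed here. Membership goes by the changing bonds and by which of them share an atom, not by what else the molecule bears; the largest member has 8 non-hydrogen atoms. The reactant is a methyl ether in which O1 joins that methyl group to C2. C2 is a secondary carbon: beside O1 it bears one hydrogen, a methyl group and C8, and it carries a stereo mark in the drawing. C8 and C9 are the two carbons of a terminal alkyne, with the hydrogen on C9 and no substituent on C8 beyond C2. The oxygen stands on the carbon next to the triple bond, and its new partner is the outer carbon of that triple bond, two carbon-carbon bonds along the chain from C2. At the saddle point O1, C2, C8 and C9 form a ring of four atoms. The product is an isomer of the reactant and an allene: C2-C8 rises to a double bond, C8-C9 drops from a triple bond to a double bond, and C8 carries the two double bonds. C9 now bears O1 and one hydrogen, and C2 bears one hydrogen and its methyl group. Geometries from B3LYP-D3(BJ)/def2-SVP; on them electronic energies in the gas phase, barriers from the minimum at the reactant end of the path. +0.5 kcal/mol: by so much this step's barrier moves from B3LYP-D3(BJ)/def2-SVP, 64.2 kcal/mol, to ωB97M-V/def2-TZVP, 64.7 kcal/mol. Over 34 steps of the class, computed alike, that change has a median of +0.1 kcal/mol; its middle eight tenths run from -0.8 kcal/mol to +3.0 kcal/mol: this step lies inside that span. In the median the class hardly moves, by +0.1 kcal/mol: what matters is the allowance; take the barrier at B3LYP-D3(BJ)/def2-SVP of a next step computed alike and add the median of its class; the barrier at ωB97M-V/def2-TZVP should lie within 2.9 kcal/mol of that: it held in eight of ten or more of these steps. Taken as it is, this step's barrier at B3LYP-D3(BJ)/def2-SVP misses the one at ωB97M-V/def2-TZVP by 0.5 kcal/mol; once the median is added the distance is 0.4 kcal/mol (the sum: 64.3 kcal/mol): within the allowance. This step is one of the 34 steps counted.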